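`C[O:10][C:8](C)(O)[NH:5][CH2:2]C`

In step 1 C2-O10 forms and C2-N5 and C8-O10 break. The starting molecule is `CCNC(C)(O)OC`, written with labels as `C[O:10][C:8](C)(O)[NH:5][CH2:2][CH3:7]`. Its carbon C8 has four different neighbours: a methyl group, a hydroxyl group, the methoxy oxygen O10 and the nitrogen N5. N5 bears one hydrogen and an ethyl group, and the carbon of that ethyl group bonded to nitrogen is C2. C2, N5, C8 and O10 are thus linked in a row in the reactant, with C2 and O10 as its unbonded ends. At the transition state the reacting atoms form a ring of four atoms.

What does this exchange leave behind? Two molecules, `[H]/N=C(\C)O` and `CCOC`. In `[H]/[N:5]=[C:8](\C)O` the carbon C8 keeps its methyl and hydroxyl groups, and N5 keeps its hydrogen. C8-N5 rises to a double bond, as the drawing shows. In `C[O:10][CH2:2][CH3:7]` the ethyl group is attached to the methoxy oxygen: C2-O10 is the new bond, and O10 has a methyl group on one side and an ethyl group on its other side. Set side by side, the reactant has the ethyl group on nitrogen and the product has it on oxygen, while C8 has given up its methoxy oxygen.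

How do the three changing bonds stand at the saddle point? The optimised geometry has lengths of 2.02 Å for C2-O10 and 2.34 Å for C2-N5 and 1.63 Å for C8-O10 at the saddle point of step 1. For every bond order quoted below, charges are IAO charges and bond orders are Wiberg bond orders in the IAO basis, at B3LYP-D3(BJ)/def2-SVP on the data set's geometries. On that measure the ethyl carbon appears with C2-O10 with a bond order of 0.40 at the saddle point of step 1 and C2-N5 with a bond order of 0.40. Around C8 one finds C8-O10 with a bond order of 0.61 and C8-N5 with a bond order of 1.28. These values describe one still picture; they say nothing on what changes when.

How high does the four-membered arrangement lie? What is given here are electronic energies, without zero-point or thermal corrections, at B3LYP-D3/TZVP in the gas phase, and a barrier counts from the side before its step, each molecule optimised on its own. The RGD1 data set reports no path followed from any of these saddle points at a DFT level: it tied each to its reaction by a trained classifier; the energies, at B3LYP-D3/TZVP, are the set's; the bond orders and charges, at B3LYP-D3(BJ)/def2-SVP on its geometries, are ours. The computed result is a barrier of 79.5 kcal/mol for step 1. For the way back there is a reverse barrier of 73.1 kcal/mol for step 1. The two sides are set apart by a reaction energy of 6.4 kcal/mol for step 1.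

One atom, one label, from the first structure to the last: that is our bookkeeping. Among like atoms of a molecule the calculations do not say which one carries a label on.

In step 2 C8-H2 and N5-H7 form and H2-C2 and H7-C7 break. The reactant side is the pair just described, `[H]/[N:5]=[C:8](\C)O` and `[CH3:7][CH2:2][O:10]C`. In the ether, C2 is the methylene carbon next to oxygen and carries H2; C7 is the neighbouring methyl carbon and carries H7. In the partner molecule, N5 and C8 are the two ends of the drawn double bond. H2 is paired with C8 and H7 with N5, and at the transition state the reacting atoms form a ring of six atoms. This is a double hydrogen transfer between two molecules.

The product side is `C=COC` and `CC(N)O`, with labels `C[O:10][CH:2]=[CH2:7]` and `C[CH:8](O)[NH2:5]`. In the ether fragment C2-C7 rises to a double bond, and the methoxy group sits on C2 of the vinyl unit so made. In the partner C8-N5 drops to a single bond. C8 now bears a methyl group, a hydroxyl group, the former H2 and an amino group, and H7 is one of the two hydrogens on N5.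

Where do the four bonds to hydrogen stand at the saddle point? Its geometry shows lengths of 1.41 Å for C8-H2 and 1.18 Å for N5-H7 and 1.31 Å for H2-C2 and 1.54 Å for H7-C7 at the saddle point of step 2. For H2 the bond orders are given as C8-H2 with a bond order of 0.39 and H2-C2 with a bond order of 0.53. For H7 they are N5-H7 with a bond order of 0.60 and H7-C7 with a bond order of 0.32. The two heavy-atom bonds of the ring complete the picture, C2-C7 with a bond order of 1.32 and C8-N5 with a bond order of 1.29. In energy the calculation assigns a barrier of 59.9 kcal/mol for step 2. The back reaction has a reverse barrier of 45.3 kcal/mol for step 2. Between its two sides stands a reaction energy of 14.7 kcal/mol for step 2.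

From the first structure to the last, by the labels: C2-O10, C8-H2 and N5-H7 are there at the end and were not at the start; C2-N5, C8-O10, H2-C2 and H7-C7 were there at the start and are not at the end.

No number here says that a molecule would take this road. Each step stands in the data set as an entry of its own, and we have laid them end to end: one entry's product side is the next entry's reactant side, and its energies in the two entries agree within 0.05 kcal/mol. What other reactions does the starting molecule have, and what barriers do they carry? Do the two products of the first step ever meet as a pair?

Two statements concern the last side of this road and its barriers. The end of this chain lies 21.1 kcal/mol above the starting molecule. The largest barrier, 79.5 kcal/mol, is step 1's, and no rise to a later saddle point is larger: judged by electronic energy, step 1 is the slowest step of this chain.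

The remaining two place the saddle points on one common scale. The products of step 1 lie 6.4 kcal/mol above the starting molecule; step 2's barrier is 59.9 kcal/mol; so its saddle point lies 66.3 kcal/mol above the starting molecule. The saddle point of step 1, 79.5 kcal/mol above the starting molecule, is the highest point of this chain.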